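`CCC(=O)C1(C)CC[C:3](=[O+:6][O-:2])CC1`

Two ring methylene groups sit on C3, and O6 and O2 hang off it as a short chain in the reaction as drawn: `CCC(=O)C1(C)CC[C:3](=[O+:6][O-:2])CC1>>CCC(=O)C1(C)CC[C:3]2(CC1)[O:6][O:2]2`. As drawn, from left to right, this step is a closure of a carbonyl oxide to a dioxirane. The left-hand molecule, `CCC(=O)C1(C)CC[C:3](=[O+:6][O-:2])CC1`, is built on a carbocycle with six ring atoms. Straight across that ring from the oxygen-bearing carbon, one ring carbon holds a methyl group and a propanoyl group, so the molecule is also a ketone. C3 has a double bond to O6. O6 is drawn with a positive charge, and O2, bonded only to O6, with a negative one. The right-hand molecule, `CCC(=O)C1(C)CC[C:3]2(CC1)[O:6][O:2]2`, is drawn with no formal charges and is a spiro compound: one carbon belongs to both the carbocycle and a new ring. That new ring has three atoms, one carbon and two oxygens. The new bond is C3-O2, and it gives O2 a second partner. C3-O6 drops to a single bond. No bond is lost outright in the drawing. C3 has three neighbours on the left and four on the right. The two levels differ in how the energy is computed, not in the structures: the geometries are those of B3LYP-D3(BJ)/def2-SVP; all energies are electronic energies in the gas phase; a reaction energy is the difference between the reactant and the product, each at its lowest located minimum. At B3LYP-D3(BJ)/def2-SVP this step's reaction energy is -20.6 kcal/mol; at ωB97M-V/def2-TZVP it is -25.3 kcal/mol: the reaction energy shifts by -4.7 kcal/mol. Over 32 counted steps of this class, the shift has a median of -4.6 kcal/mol, eight of ten from -5.9 kcal/mol to -3.8 kcal/mol; among those counted, this step lies inside that span. For a further step of this class, the reaction energy at ωB97M-V/def2-TZVP is estimated as the one at B3LYP-D3(BJ)/def2-SVP less 4.6 kcal/mol, allowing 1.3 kcal/mol (how far that span reaches from its median); the margin tells how well the one level can stand in for the other in this class, not how accurate either is. For this step the rule yields -20.6 kcal/mol less 4.6 kcal/mol, that is -25.2 kcal/mol; the value computed at ωB97M-V/def2-TZVP is -25.3 kcal/mol; the two values lie 0.1 kcal/mol apart, inside the margin; without the median shift the two values lie 4.7 kcal/mol apart.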